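`N#Cc1ccc(/[CH:3]=[CH:1]/[CH:8]=[CH:7]\[CH:5]=[CH2:4])cc1`

The bonds to be made and broken link the six labelled carbons C1, C3, C4, C5, C7 and C8, and they are read from the reaction `N#Cc1ccc(/[CH:3]=[CH:1]/[CH:8]=[CH:7]\[CH:5]=[CH2:4])cc1>>N#Cc1ccc([C@@H:3]2[CH2:4][CH:5]=[CH:7][CH:8]=[CH:1]2)cc1`. As drawn, from left to right, this step is a 6 pi electrocyclic ring closure. The reactant is an open-chain triene with an aryl group at one end. Its six chain carbons run in the order C3, C1, C8, C7, C5, C4, with double bonds drawn at C3-C1, C8-C7 and C5-C4 and single bonds drawn at C1-C8 and C7-C5. C4 is the methylene end of the chain and carries two hydrogens. C3, at the other end, carries one hydrogen and a benzene ring, and that ring bears a cyano group para to the chain. C1, C8, C7 and C5 each carry one hydrogen. The C3-C1 double bond is drawn trans, with the benzene ring and C8 on opposite sides. The central C8-C7 double bond is drawn cis, with C1 and C5 on the same side. One new sigma bond, C4-C3, forms between the two chain ends and closes a six-membered carbon ring. C1-C3, C4-C5 and C7-C8 each drop to a single bond. C5-C7 rises to a double bond, and C8-C1 rises to a double bond. The product is a cyclohexadiene in which C3 is a saturated ring carbon bearing one hydrogen and the cyanophenyl group, drawn as a stereocentre of one configuration, and C4 is a ring methylene. Barriers from the reactant at its lowest located minimum, in electronic energy, in the gas phase, on geometries optimised at B3LYP-D3(BJ)/def2-SVP. At B3LYP-D3(BJ)/def2-SVP this step's barrier is 28.1 kcal/mol, at ωB97M-V/def2-TZVP 29.2 kcal/mol: a move by +1.1 kcal/mol. For that change the class's median is +1.8 kcal/mol over 171 steps computed alike; eight of ten lie between +1.0 kcal/mol and +3.1 kcal/mol; this step lies inside that span. Add the class's median to a barrier at B3LYP-D3(BJ)/def2-SVP: in eight of ten or more of these steps the sum lay within 1.3 kcal/mol of the barrier at ωB97M-V/def2-TZVP; on a next step of the class allow for as much. For this step the sum is 29.9 kcal/mol and the barrier at ωB97M-V/def2-TZVP 29.2 kcal/mol: 0.7 kcal/mol apart, within the allowance.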